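The first thought on seeing `Cl[B:3](Cl)[CH2:7]/[CH:9]=[CH:6]/Br>>Cl[B:3](Cl)[C@H:6](Br)[CH:9]=[CH2:7]` would be that boron stays attached throughout its passage from one end of a three-carbon chain to the other.

The step drawn here, read from left to right, is a 1,3-borotropic shift of an allylboron compound.

As drawn, B3 carries two chlorine atoms and is bonded to C7, while the bromine sits on C6 at the far end of the double bond. In the product, B3 is bonded to C6, which keeps its bromine, and C7 has become a terminal methylene end. B3-C6 forms and B3-C7 breaks; C7-C9 rises to a double bond and C9-C6 drops to a single bond.

The forecaster pictured boron bridging C6 and C7 at the transition state. It reasoned that the empty orbital on boron would accept density from the alkene as the old bond loosened. The two chlorine atoms were expected to donate lone-pair density into that orbital and leave boron a weaker acceptor. The forecaster also reasoned that the bromine on C6 would draw density away from the carbon that must bond to boron. Both effects should raise the barrier. The forecaster expected the step to be mildly uphill. It expected two stretched partial bonds, close in length, with B3-C6 slightly the longer. The forecaster concluded that near-symmetric bridging would make the transition state central.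

How high is the climb? For the energies, unless something else is named, an energy here is a free energy (harmonic, 1 atm) at ωB97M-V/def2-TZVP on geometries from B3LYP-D3(BJ)/def2-SVP in the gas phase and a barrier is counted from the reactant at its lowest located minimum. The calculation gives a barrier of 27.0 kcal/mol in free energy (harmonic, 1 atm) above the reactant at its lowest located minimum at ωB97M-V/def2-TZVP//B3LYP-D3(BJ)/def2-SVP in the gas phase. The blind forecast of 20.0 kcal/mol for the barrier in free energy (harmonic, 1 atm) above the reactant at its lowest located minimum at ωB97M-V/def2-TZVP//B3LYP-D3(BJ)/def2-SVP in the gas phase came out 7.0 kcal/mol too low. On its course, the path has a single stage, and the transition state has a single imaginary frequency of 383i cm-1.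

What of the two bonds to boron? The bond that breaks starts from B3-C7 at 1.57 Å at the reactant end of the path and stands in the optimised structure with B3-C7 at 1.84 Å at the transition state. The forecast of 2.10 Å for B3-C7 came out 0.26 Å too long. The bond that forms appears as B3-C6 at 1.77 Å, and the path ends with B3-C6 at 1.57 Å at the product end of the path. The blind forecast of 2.20 Å for B3-C6 at the transition state came out 0.43 Å too long. Set side by side, B3-C7 at the transition state, 1.84 Å, is longer than B3-C6, 1.77 Å. The forecast that B3-C6 would be slightly the longer does not hold.

Lengths are one measure of the bonds, and electron sharing is another. By bond order is meant the Wiberg bond order in the IAO basis, by charge the IAO charge, at B3LYP-D3(BJ)/def2-SVP. Around boron, the transition state has a bond order of 0.62 for B3-C6 at the transition state and a bond order of 0.56 for B3-C7. Along the carbon chain, the same structure has a bond order of 1.31 for C7-C9 and a bond order of 1.22 for C9-C6. Turning to the motion across the top of the path, B3-C6 makes up 42% of the stretching of the two forming and breaking bonds in the imaginary mode, and B3-C7 makes up 58% of the stretching of the two forming and breaking bonds in the imaginary mode.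

How far have the two bonds to boron come at that point? Counted from end to end of the path, B3-C6 stands at 63% of its change in bond order at the transition state, and B3-C7 stands at 43% of its change in bond order. At the transition state, B3-C6 is further along than B3-C7. On average the two forming and breaking bonds stand at 53% of their change in bond order at the transition state. The blind forecast that the transition state would be central holds: the transition state is central.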